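Notes to self, starting from the drawing: `C/[C:5]([CH3:3])=[CH:6]/[N-:9][N+:10]#[C:1]c1ccc([N+](=O)[O-])cc1>>C[C:5](=[CH2:3])/[CH:6]=[N:9]\[N:10]=[CH:1]\c1ccc([N+](=O)[O-])cc1`. On the left, C5 carries two methyl groups, one of them the C3 methyl bearing H3, and a double bond to C6. C6 is bonded to N9, which has the formal negative charge. N10, next to it, has the formal positive charge and a triple bond to C1. C1 carries a benzene ring with a nitro group para to the point of attachment. On the right, the former H3 sits on C1: H3-C1 forms and H3-C3 breaks. C3-C5 rises to a double bond, C6-N9 rises to a double bond, and C5-C6 drops to a single bond. N10-C1 is drawn triple on the left and double on the right. The formal charges on N9 and N10 are gone on the right.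

As drawn, from left to right, this step is a [1,6] shift of hydrogen from a methyl group, cis to the dipole on the far carbon of the vinyl group, to the nitrile carbon of an N-vinyl nitrile imine, giving an azine. This shift is one of two rival steps of this nitrile imine, and this calculation does not show it to beat the other, ring closure to a 4H-pyrazole.

Open questions for this one saddle point: how high does it stand above the reactant, what does the reaction energy come to, and how far do the two numbers differ from level to level? The saddle point and the minima on both sides were optimised at B3LYP-D3(BJ)/def2-SVP, and each other level below is a single point on those geometries. From here on, unless the sentence names something else, read every energy as electronic energy at B3LYP-D3(BJ)/def2-SVP in the gas phase and every barrier as measured from the reactant at its lowest located minimum.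

The geometry's own level gives the step a 26.7 kcal/mol barrier above the reactant at its lowest located minimum, in electronic energy at B3LYP-D3(BJ)/def2-SVP in the gas phase. For the two ends, the calculation has a reaction energy that comes to -19.2 kcal/mol between the reactant and the product, each at its lowest located minimum, in electronic energy at B3LYP-D3(BJ)/def2-SVP in the gas phase.

Single points next, one functional at a time, starting with M06-2X/6-31G(d). Here the step carries a 27.9 kcal/mol barrier above the reactant at its lowest located minimum, in electronic energy at M06-2X/6-31G(d)//B3LYP-D3(BJ)/def2-SVP in the gas phase. The two ends come with a reaction energy that comes to -23.2 kcal/mol between the reactant and the product, each at its lowest located minimum, in electronic energy at M06-2X/6-31G(d)//B3LYP-D3(BJ)/def2-SVP in the gas phase. From B3LYP-D3(BJ)/def2-SVP to M06-2X/6-31G(d)//B3LYP-D3(BJ)/def2-SVP the barrier, counted from the reactant at its lowest located minimum, rises by 1.2 kcal/mol; both barriers are in electronic energy in the gas phase.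

Same functional, other basis set: M06-2X/def2-TZVP. The step now carries a 30.0 kcal/mol barrier above the reactant at its lowest located minimum, in electronic energy at M06-2X/def2-TZVP//B3LYP-D3(BJ)/def2-SVP in the gas phase. For the two ends there is a reaction energy that comes to -22.0 kcal/mol between the reactant and the product, each at its lowest located minimum, in electronic energy at M06-2X/def2-TZVP//B3LYP-D3(BJ)/def2-SVP in the gas phase. From B3LYP-D3(BJ)/def2-SVP to M06-2X/def2-TZVP//B3LYP-D3(BJ)/def2-SVP the barrier, counted from the reactant at its lowest located minimum, rises by 3.3 kcal/mol; both barriers are in electronic energy in the gas phase.

Then ωB97X-D/def2-SVP, which has the basis set of the geometry's own level. The step comes out with a 25.8 kcal/mol barrier above the reactant at its lowest located minimum, in electronic energy at ωB97X-D/def2-SVP//B3LYP-D3(BJ)/def2-SVP in the gas phase. Its two ends show a reaction energy that comes to -23.0 kcal/mol between the reactant and the product, each at its lowest located minimum, in electronic energy at ωB97X-D/def2-SVP//B3LYP-D3(BJ)/def2-SVP in the gas phase. From B3LYP-D3(BJ)/def2-SVP to ωB97X-D/def2-SVP//B3LYP-D3(BJ)/def2-SVP the barrier, counted from the reactant at its lowest located minimum, moves by 0.9 kcal/mol: the two values count as about the same; both barriers are in electronic energy in the gas phase.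

One more to go. The step has a 26.0 kcal/mol barrier above the reactant at its lowest located minimum, in electronic energy at ωB97M-V/def2-TZVP//B3LYP-D3(BJ)/def2-SVP in the gas phase. The two ends give a reaction energy that comes to -26.9 kcal/mol between the reactant and the product, each at its lowest located minimum, in electronic energy at ωB97M-V/def2-TZVP//B3LYP-D3(BJ)/def2-SVP in the gas phase. From B3LYP-D3(BJ)/def2-SVP to ωB97M-V/def2-TZVP//B3LYP-D3(BJ)/def2-SVP the barrier, counted from the reactant at its lowest located minimum, moves by 0.7 kcal/mol: the two values count as about the same; both barriers are in electronic energy in the gas phase.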